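How high is the barrier for this step, and does the number stay put when I change the level of theory?

Let us start from the drawing, since everything else hangs on it: `CCC(=O)/[CH:8]=[S+:5]/[O-:7].CS[CH:6]=[CH2:1]>>CCC(=O)[C@@H:8]1[S:5][O:7][CH2:1][C@@H:6]1SC`. On the left, C8 carries one hydrogen and a carbonyl group with an ethyl group behind it. C8 is double-bonded to S5, which bears a formal positive charge, and S5 is joined to O7, which bears a formal negative charge. In the partner, C6 carries the methylthio group, and C1 is a methylene end.

The step drawn here, read from left to right, is a 1,3-dipolar cycloaddition of a sulfine (a thiocarbonyl oxide) to an alkene. This sulfine has two forms, and this step starts from the one with the larger group on carbon across from the oxygen; its barrier and reaction energy count from that form alone.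

Reading across the arrow, C8-C6 forms and O7-C1 forms. C8-S5 drops to a single bond, and C6-C1 drops to a single bond. The product holds a ring of five atoms: C8, S5, O7, C1 and C6.

Between the two sides lies a saddle point, endo and with the carbonyl group s-trans to the C8-S5 double bond, at which the reacting atoms form a ring of five atoms. That saddle point and the minima on both sides were optimised at B3LYP-D3(BJ)/def2-SVP, and each further level is a single point on those structures. So two questions are open. How high is the barrier at the level of the optimisation? And what do the other levels give for the same structures?

Before any number, a word on how to read them: unless the sentence names something else, read every energy as electronic energy at B3LYP-D3(BJ)/def2-SVP in the gas phase and every barrier as measured from the separated molecules. For the step as drawn, the calculation gives a 6.4 kcal/mol barrier at B3LYP-D3(BJ)/def2-SVP in the gas phase, in electronic energy, above the separated molecules. A single point with another basis set yields a 15.0 kcal/mol barrier at B3LYP-D3(BJ)/def2-TZVP//B3LYP-D3(BJ)/def2-SVP in the gas phase, in electronic energy, above the separated molecules. Returning to the first basis set with another functional, we have a 6.2 kcal/mol barrier at PBE0-D3(BJ)/def2-SVP//B3LYP-D3(BJ)/def2-SVP in the gas phase, in electronic energy, above the separated molecules. The remaining level brings a 19.8 kcal/mol barrier at ωB97M-V/def2-TZVP//B3LYP-D3(BJ)/def2-SVP in the gas phase, in electronic energy, above the separated molecules.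

What about the far end of the path, the product against the two starting molecules? The level of the optimisation has a reaction energy of -43.8 kcal/mol at B3LYP-D3(BJ)/def2-SVP in the gas phase, in electronic energy, between the separate, relaxed molecules of the two sides. The second level has a reaction energy of -26.3 kcal/mol at B3LYP-D3(BJ)/def2-TZVP//B3LYP-D3(BJ)/def2-SVP in the gas phase, in electronic energy, between the separate, relaxed molecules of the two sides. The third has a reaction energy of -51.0 kcal/mol at PBE0-D3(BJ)/def2-SVP//B3LYP-D3(BJ)/def2-SVP in the gas phase, in electronic energy, between the separate, relaxed molecules of the two sides. The fourth has a reaction energy of -35.8 kcal/mol at ωB97M-V/def2-TZVP//B3LYP-D3(BJ)/def2-SVP in the gas phase, in electronic energy, between the separate, relaxed molecules of the two sides.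

Now take the barriers again, one level at a time, and ask how far each lies from the value at the level of the optimisation. For the change of basis set, set against B3LYP-D3(BJ)/def2-SVP, B3LYP-D3(BJ)/def2-TZVP//B3LYP-D3(BJ)/def2-SVP raises the barrier, counted from the separated molecules, by 8.6 kcal/mol; both barriers are in electronic energy in the gas phase. For the next level in the series, set against B3LYP-D3(BJ)/def2-SVP, PBE0-D3(BJ)/def2-SVP//B3LYP-D3(BJ)/def2-SVP moves the barrier, counted from the separated molecules, by 0.2 kcal/mol: the two values count as about the same; both barriers are in electronic energy in the gas phase. Finally, set against B3LYP-D3(BJ)/def2-SVP, ωB97M-V/def2-TZVP//B3LYP-D3(BJ)/def2-SVP raises the barrier, counted from the separated molecules, by 13.4 kcal/mol; both barriers are in electronic energy in the gas phase.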